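How high is the barrier here? Start with the drawing: `[N:1]1([CH2:6][CH2:5][CH:3]([CH2:2][CH2:7]1)[C@H:4]1C[C@@H](O)c2cc(S(=O)(=O)N(c3ccc(cc3)CC)CC(C)C)ccc2O1)S(=O)(=O)C`

The moving part is the ring C2-C7-N1-C6-C5-C3, with N1 opposite C3. The step is a piperidine ring passing out of its chair. The ring carries a methylsulfonyl group on N1, and C3 is bonded to C4 of a chroman unit. That chroman bears a hydroxyl group on its oxygen ring, and its benzene ring holds a sulfonamide whose nitrogen carries an ethylphenyl ring and an isobutyl group. OrbMol v2 (a neural network potential) gave both geometries and energies. In the chair, C4 on C3 is equatorial.

Before any numbers came in, the forecaster read the ring as a saturated one and took the familiar cyclohexane chair-to-twist inversion as the baseline. The methylsulfonyl group came next: the forecaster judged N1 partly flattened, with softer torsions around it than around a carbon, and shaved a little off the barrier at the half-chair-like crossing. The same softness, in the forecaster's view, relieved the twist form a little, as eclipsing around nitrogen cost less. Then came the chroman on C3, which the forecaster thought could stay pseudo-equatorial in a twist-boat and escape a large axial penalty. The forecaster allowed that it might still add a gauche cost against C2 and C5 as the ring distorted, taking back part of the relief at nitrogen. The aryl sulfonamide and the hydroxyl group seemed to the forecaster too remote to matter much, apart from some contact that could favour a folded end form. On balance the forecaster settled on a barrier a little under the cyclohexane baseline and an end form near the cyclohexane twist.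

Now the calculation. The potential mimics ωB97M-V in def2-TZVPD. A chair lies at the start and a boat-like form at the end. Geometry comes first in these notes. The ring's puckering amplitude moves from 0.55 Å through 0.54 Å at the saddle to 0.69 Å. In the chair the sum of the three bond angles at N1 is about 350°, at the saddle point 356°, in the boat-like form about 360°.

Then the energies. The zero is the starting minimum, in gas-phase electronic energy. The ring has to cross an 8.2 kcal/mol barrier. The path was traced from a single initial conformer. Scoring the forecast now. The guess for the barrier, 10.0 kcal/mol, proved 1.8 kcal/mol too high. The end lies 4.7 kcal/mol above the start. That leaves 3.5 kcal/mol for the reverse step. On the end minus the start the forecaster gave 5.2 kcal/mol, which is 0.5 kcal/mol too high. A last note for the margin. This is the first leg of a ring inversion; the way on to the other chair was not computed.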